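Which bonds change in this step, and how much does its barrier depend on the kind of calculation behind it?

Start with the groups around the reacting atoms in `C/[N:9]=[N+:6](\[CH2-:3])[CH2:7]C>>C/[N:9]=[N:6]\[CH2:3][CH2:7]C`: N6 carries an ethyl group and N9 a methyl group. The steps classed with this one are steps that start from one molecule, taken from a public data set and computed anew; they share one pattern of bonds with it: a carbon-carbon bond forms and a carbon-nitrogen bond breaks. Membership goes by the changing bonds and by which of them share an atom, not by what else the molecule bears; the largest member has 10 non-hydrogen atoms.

The reactant is a neutral molecule with two formal charges on neighbouring atoms: N6 is positive and C3, a methylene end, is negative. N6 has three neighbours: C3, C7 and, by a double bond, N9. C7 is the methylene carbon of the ethyl group, and it bears that group's methyl carbon and two hydrogens. Between reactant and product, C3-C7 forms and C7-N6 breaks, and the ethyl group passes from N6 to the adjacent C3. At the saddle point, C3, N6 and C7 form a ring of three atoms, and N9 lies outside it. The product `C[CH2:7][CH2:3]/[N:6]=[N:9]\C` is an azo compound with no formal charges: the new C3-C7 bond gives a propyl chain on N6, whose neighbours are now C3 and N9.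

The geometries come from B3LYP-D3(BJ)/def2-SVP; the barriers, electronic energies in the gas phase, count from the minimum at the reactant end of the path. This step's barrier reads 64.3 kcal/mol at M06-2X/def2-TZVP and 63.3 kcal/mol at ωB97M-V/def2-TZVP, a move by -1.0 kcal/mol. Over 155 steps of the class, computed alike, that change has a median of -0.4 kcal/mol; its middle eight tenths run from -1.3 kcal/mol to +1.2 kcal/mol: this step lies inside that span. In the median the class hardly moves, by -0.4 kcal/mol: what matters is the allowance; the barrier at ωB97M-V/def2-TZVP of a next step computed alike is estimated by its barrier at M06-2X/def2-TZVP with the class's median added, give or take 1.6 kcal/mol: eight of ten or more of the counted steps lay inside. Left as it stands, this step's 64.3 kcal/mol at M06-2X/def2-TZVP lies 1.0 kcal/mol from its barrier at ωB97M-V/def2-TZVP; adding the median gives 63.9 kcal/mol and leaves 0.6 kcal/mol: within the allowance. This step is itself among the 155 steps counted.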